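`COC(=O)[N:1]=[N+:3]=[N-:2].CCC(=O)[C:5](C)=[CH2:6]`

The reacting atoms form a ring of five atoms on both paths of this case: N1, N3 and N2 of the azide `COC(=O)[N:1]=[N+:3]=[N-:2]`, with C5 and C6 of the alkene `CCC(=O)[C:5](C)=[CH2:6]`. The azide is a chain of three nitrogens. N1 carries the ester group at one end, N2 stands bare at the other end, and N3 lies between them. C5 of the alkene carries a methyl group and the propanoyl group, and C6 is a methylene end. Each end of the nitrogen chain has to bond to one carbon, and there are two ways of pairing them.

One pairing is the substituted carbon at substituted nitrogen path, drawn as `COC(=O)[N:1]=[N+:3]=[N-:2].CCC(=O)[C:5](C)=[CH2:6]>>CCC(=O)[C@@:5]1(C)[N:1](C(=O)OC)[N:3]=[N:2][CH2:6]1`. Here N1-C5 forms and N2-C6 forms, and the ring closes to `CCC(=O)[C@]1(C)CN=NN1C(=O)OC`. The other pairing is the substituted carbon at terminal nitrogen path, drawn as `COC(=O)[N:1]=[N+:3]=[N-:2].CCC(=O)[C:5](C)=[CH2:6]>>CCC(=O)[C@@:5]1(C)[N:2]=[N:3][N:1](C(=O)OC)[CH2:6]1`. Here N1-C6 forms and N2-C5 forms, and the ring closes to `CCC(=O)[C@:5]1(C)[CH2:6][N:1](C(=O)OC)[N:3]=[N:2]1`. On both paths C5-C6 drops to a single bond, and N1-N3 drops to a single bond as well. Both products hold the same five ring atoms in a different sequence. In one, the ester-bearing N1 is bonded to the substituted carbon C5; in the other, N1 is bonded to the methylene carbon C6, and C5 is bonded to the bare N2.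

What stands open is this. How high is the barrier on each path, counted from the one pair of starting molecules? Does either path stand clear of the other? And what, at the transition states themselves, differs between a ring closing one way and a ring closing the other?

For the transition states, the charges are IAO charges and the bond orders are of Wiberg's kind, in the IAO basis, at B3LYP-D3(BJ)/def2-SVP. Both are s-cis: the non-reacting carbonyl group on C5 has its oxygen on the same side of its bond to C5 as the double bond between C5 and C6. On their place along the path, the transition state is early in both paths.

Energies enter here. The setting, unless another is named: electronic energy, ωB97M-V/def2-TZVP//B3LYP-D3(BJ)/def2-SVP, the gas phase, with a barrier measured from the separated molecules. Both paths begin from the one pair of molecules, and from that shared start the barrier in electronic energy above the separated molecules at ωB97M-V/def2-TZVP//B3LYP-D3(BJ)/def2-SVP in the gas phase on the substituted carbon at substituted nitrogen path, 19.3 kcal/mol, and that on the substituted carbon at terminal nitrogen path, 19.2 kcal/mol, are about the same. On the gap itself, the barrier in electronic energy above the separated molecules at ωB97M-V/def2-TZVP//B3LYP-D3(BJ)/def2-SVP in the gas phase of the substituted carbon at terminal nitrogen path and that of the substituted carbon at substituted nitrogen path lie 0.1 kcal/mol apart, which counts as about the same. For the verdict between them, the substituted carbon at terminal nitrogen path and the substituted carbon at substituted nitrogen path lie too close to name a winner. Each path ends in its ring product, and the reaction energy in electronic energy between the separate, relaxed molecules of the two sides at ωB97M-V/def2-TZVP//B3LYP-D3(BJ)/def2-SVP in the gas phase on the substituted carbon at substituted nitrogen path, -30.6 kcal/mol, and that on the substituted carbon at terminal nitrogen path, -30.1 kcal/mol, are about the same.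

What, then, does differ at the two transition states? The two paths are about the same in the mean share of their change in bond order that the two forming bonds have made and the charge on N2, all at the transition state. How evenly do the two new bonds form on each path? The synchronicity at the transition state of the substituted carbon at substituted nitrogen path, 0.78, is smaller than that at the transition state of the substituted carbon at terminal nitrogen path, 0.90. N1 is the atom with the ester group, and it is bonding to C5 on one path and to C6 on the other. Its charge is the next quantity to set side by side: the charge on N1 at the transition state of the substituted carbon at terminal nitrogen path, -0.20 e, is more positive than that at the transition state of the substituted carbon at substituted nitrogen path, -0.23 e. Which charges do the two alkene carbons carry at these saddle points? On the path that pairs C5 with N1, the calculation has C5 with a charge of 0.03 e at the transition state of the substituted carbon at substituted nitrogen path and C6 with a charge of -0.26 e. On the path that pairs C5 with N2, the optimised structure has C5 with a charge of -0.06 e at the transition state of the substituted carbon at terminal nitrogen path and C6 with a charge of -0.19 e. A second pair of barriers completes the case: the barrier in electronic energy above the separated molecules at B3LYP-D3(BJ)/def2-SVP in the gas phase on the substituted carbon at substituted nitrogen path, 11.0 kcal/mol, and that on the substituted carbon at terminal nitrogen path, 11.8 kcal/mol, are about the same.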